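In `COC[N:6]=[N+:3]=[N-:8].N#Cc1cccc([C:2]#[CH:4])c1>>COC[n:6]1[n:3][n:8][c:2](-c2cccc(C#N)c2)[cH:4]1` a methoxymethyl group sits on N6 of the azide chain, N3 stands in the middle of that chain, and N8 is its free end. On the alkyne, C4 carries a hydrogen and C2 carries a benzene ring with a cyano group in the meta position.

Which bonds have to form? The product ring holds N6, N3, N8, C2 and C4, so N6-C4 forms and N8-C2 forms. The methoxymethyl group stays on N6, the benzene ring with its cyano group stays on C2, and the hydrogen stays on C4. The step drawn here, read from left to right, is a 1,3-dipolar cycloaddition of an azide to an alkyne.

Where was the geometry found? The saddle point and the minima on both sides were optimised at B3LYP-D3(BJ)/def2-SVP. At the saddle point the reacting atoms N6, N3, N8, C2 and C4 form a ring of five atoms. Four other levels stand beside this one, each a single point on those same geometries.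

Which way does the barrier shift at each of those levels, and by how much? What follows is electronic energy at B3LYP-D3(BJ)/def2-SVP in the gas phase, with each barrier counted from the separated molecules, wherever nothing else is named. Going from B3LYP-D3(BJ)/def2-SVP to B3LYP/6-31G(d)//B3LYP-D3(BJ)/def2-SVP, in electronic energy in the gas phase, raises the barrier, counted from the separated molecules, by 5.5 kcal/mol. The next level keeps that basis set and changes the method. Going from B3LYP-D3(BJ)/def2-SVP to M06-2X/6-31G(d)//B3LYP-D3(BJ)/def2-SVP, in electronic energy in the gas phase, raises the barrier, counted from the separated molecules, by 3.6 kcal/mol. The level after it keeps that method and changes the basis set. Going from B3LYP-D3(BJ)/def2-SVP to M06-2X/def2-TZVP//B3LYP-D3(BJ)/def2-SVP, in electronic energy in the gas phase, raises the barrier, counted from the separated molecules, by 8.1 kcal/mol. The last level has a method and a basis set of its own. Going from B3LYP-D3(BJ)/def2-SVP to ωB97X-D/6-311+G(d,p)//B3LYP-D3(BJ)/def2-SVP, in electronic energy in the gas phase, raises the barrier, counted from the separated molecules, by 5.6 kcal/mol.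

How high does the barrier stand at each level? The starting figure is a barrier of 13.7 kcal/mol above the separated molecules, in electronic energy at B3LYP-D3(BJ)/def2-SVP in the gas phase. The single points come next, in the same order, and the first of them yields a barrier of 19.2 kcal/mol above the separated molecules, in electronic energy at B3LYP/6-31G(d)//B3LYP-D3(BJ)/def2-SVP in the gas phase. The second yields a barrier of 17.3 kcal/mol above the separated molecules, in electronic energy at M06-2X/6-31G(d)//B3LYP-D3(BJ)/def2-SVP in the gas phase. The third yields a barrier of 21.8 kcal/mol above the separated molecules, in electronic energy at M06-2X/def2-TZVP//B3LYP-D3(BJ)/def2-SVP in the gas phase. The fourth yields a barrier of 19.3 kcal/mol above the separated molecules, in electronic energy at ωB97X-D/6-311+G(d,p)//B3LYP-D3(BJ)/def2-SVP in the gas phase.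

And how far apart do the two ends of the step lie? The starting figure here is a reaction energy that comes to -76.3 kcal/mol between the separate, relaxed molecules of the two sides, in electronic energy at B3LYP-D3(BJ)/def2-SVP in the gas phase. The first single point yields a reaction energy that comes to -71.0 kcal/mol between the separate, relaxed molecules of the two sides, in electronic energy at B3LYP/6-31G(d)//B3LYP-D3(BJ)/def2-SVP in the gas phase. The second yields a reaction energy that comes to -81.0 kcal/mol between the separate, relaxed molecules of the two sides, in electronic energy at M06-2X/6-31G(d)//B3LYP-D3(BJ)/def2-SVP in the gas phase. The third yields a reaction energy that comes to -72.7 kcal/mol between the separate, relaxed molecules of the two sides, in electronic energy at M06-2X/def2-TZVP//B3LYP-D3(BJ)/def2-SVP in the gas phase. The fourth yields a reaction energy that comes to -76.8 kcal/mol between the separate, relaxed molecules of the two sides, in electronic energy at ωB97X-D/6-311+G(d,p)//B3LYP-D3(BJ)/def2-SVP in the gas phase.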